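Bonds to break in `O=[c:8]1[o:4][c:6](-c2ccc(-c3ccncc3)s2)[n:5][s:1]1>>O=[C:8]=[O:4].c1cc(-c2ccc([C:6]#[N+:5][S-:1])s2)ccn1`: C6-O4 and S1-C8. The drawing makes no bond between atoms that were apart on the left side.

As drawn, from left to right, this step is a loss of carbon dioxide from a 1,3,4-oxathiazol-2-one to a nitrile sulfide.

Left side first. The reactant is one neutral molecule built on a five-membered ring holding one oxygen, one nitrogen and one sulfur beside its two carbons. In that ring, C8 is the carbonyl carbon: it has an exocyclic oxygen on a double bond, and its ring neighbours are O4 and S1. C6 stands between O4 and N5 and carries a thiophene ring, attached through a carbon next to the thiophene sulfur. The other carbon next to that sulfur bears a pyridine ring, attached through the carbon opposite the pyridine nitrogen.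

The right side has two molecules. One is carbon dioxide, made of C8, O4 and the exocyclic oxygen. C8-O4 rises to a double bond, and C8 has these two oxygens as its only neighbours. The other molecule is the nitrile sulfide, an open chain of C6, N5 and S1 on the thiophene carbon. C6-N5 is drawn as a triple bond, and C6 has N5 and the thiophene carbon as its two neighbours. N5 carries a formal positive charge. S1 is a terminal atom, bonded to N5 alone, with a formal negative charge. These two charges cancel, and the molecule is neutral overall.

The comparison is of electronic energies in the gas phase; each reaction energy is taken between the separate, relaxed molecules of the two sides; one set of geometries, optimised at B3LYP-D3(BJ)/def2-SVP, serves both levels.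

For this step the calculation gives a reaction energy of 13.3 kcal/mol at B3LYP-D3(BJ)/def2-SVP and of 22.4 kcal/mol at ωB97M-V/def2-TZVP; the shift is +9.1 kcal/mol.

In this class, with 261 steps counted, the median shift is +7.5 kcal/mol, with eight of ten between +6.1 kcal/mol and +9.0 kcal/mol; this step is among those counted and lies over that span.

Given a further step of the class, the class's rule gives its reaction energy at ωB97M-V/def2-TZVP as the one at B3LYP-D3(BJ)/def2-SVP plus 7.5 kcal/mol, usually to within 1.5 kcal/mol (how far the span above reaches from its median); the margin is on the shift between the two levels alone, not on how accurate either level is.

On this step: 13.3 kcal/mol plus 7.5 kcal/mol gives 20.8 kcal/mol, where ωB97M-V/def2-TZVP gives 22.4 kcal/mol; the difference, 1.6 kcal/mol, is outside the margin.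

How often such an estimate holds was counted on some computed cases of the class; for further cases it may hold less often.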